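`c1ccc([C:7]2=[CH:1][C:4](=[O:3])[C:5](=[O:6])[O:2]2)c(C2OCCO2)c1>>c1ccc([C:7]([CH:1]=[C:4]=[O:3])=[O:2])c(C2OCCO2)c1.[C-:5]#[O+:6]`

`FC(F)(F)Oc1ccccc1[C:7]1=[CH:1][C:4](=[O:3])[C:5](=[O:6])[O:2]1>>FC(F)(F)Oc1ccccc1[C:7]([CH:1]=[C:4]=[O:3])=[O:2].[C-:5]#[O+:6]`

Each of the two reactions drawn here, read from left to right, is a loss of carbon monoxide from a furan-2,3-dione to an alpha-oxoketene.

What stays the same in the 1,3-dioxolan-2-yl member and the trifluoromethoxy member is the reacting core. That core is a five-membered ring of four carbons and one oxygen, with two adjacent carbonyl groups and one carbon-carbon double bond. Going round the ring, C7 bears the benzene ring and is double-bonded to C1, which carries a hydrogen. C1 is joined to C4, the carbonyl carbon with O3. C4 is joined to C5, the carbonyl carbon with O6, and the ring oxygen O2 links C5 to C7.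

Two bonds break, O2-C5 and C5-C4, and C5 leaves with O6 as carbon monoxide. The ring is thereby opened. In the remaining chain, O2-C7 rises to a double bond, C1-C7 drops to a single bond and C4-C1 rises to a double bond; in the departing carbon monoxide, C5-O6 rises to a triple bond. The products are carbon monoxide and an open-chain ketene, in which C7 is a ketone carbon bearing the benzene ring and C1 links it to the ketene carbon C4.

The one group that differs sits on the benzene ring, on the carbon next to the one bonded to C7. In the 1,3-dioxolan-2-yl member it is a saturated five-membered ring with two oxygens, attached through the carbon between them. In the trifluoromethoxy member it is an oxygen bonded to the benzene ring and to a carbon with three fluorines. The group stands on neither a reacting atom nor a neighbour of one: two benzene carbons lie between it and C7, and it passes unchanged into the ketene product.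

All barriers here are electronic energies in the gas phase; either member's barrier starts from the reactant at its lowest located minimum; both levels use one set of geometries, optimised at B3LYP-D3(BJ)/def2-SVP; gaps of 1.0 kcal/mol or less are left uncalled.

The barriers at M06-2X/def2-TZVP are 30.6 kcal/mol for the 1,3-dioxolan-2-yl member and 29.4 kcal/mol for the trifluoromethoxy member; the trifluoromethoxy member's is the lower by 1.2 kcal/mol.

The 1,3-dioxolan-2-yl member's barrier stands at 29.1 kcal/mol and the trifluoromethoxy member's at 27.9 kcal/mol at ωB97M-V/def2-TZVP, a gap of 1.2 kcal/mol with the trifluoromethoxy member as the lower.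

The 1,3-dioxolan-2-yl member's barrier moves by -1.5 kcal/mol from M06-2X/def2-TZVP to ωB97M-V/def2-TZVP, the trifluoromethoxy member's by -1.5 kcal/mol; the gap, the trifluoromethoxy member's barrier less the 1,3-dioxolan-2-yl member's, stays at -1.2 kcal/mol: unchanged to the tenth.

Taking the counted pairs of the class together, 345 pairs of 238 reactions, the sizes of the moves have these medians: 1.2 kcal/mol for a barrier, 0.2 kcal/mol for a gap; for eight of ten gaps the move is 0.6 kcal/mol or less; 196 of the pairs have a gap that is called at M06-2X/def2-TZVP: at ωB97M-V/def2-TZVP the order is kept in 186 of these, turned round in none and too close to call in 10; this pair is one of those counted.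

With a further pair of the class in view, the gap at M06-2X/def2-TZVP stands for the gap at ωB97M-V/def2-TZVP, give or take 0.6 kcal/mol in eight cases of ten; a barrier by itself moves by 1.2 kcal/mol in the median, at least twice as far as a gap (0.2 kcal/mol); these numbers leave aside how near either level comes to the truth.

This pair's own move of the gap, 0.0 kcal/mol, lies within the 0.6 kcal/mol that covers eight cases of ten; the pair's order holds: the trifluoromethoxy member has the lower barrier at M06-2X/def2-TZVP and at ωB97M-V/def2-TZVP.

How often such an estimate holds was counted on some computed cases of the class; for further cases it may hold less often.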